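How high is the barrier in the step below? It joins an iridium complex to a tetralone that carries a pyridinylmethyl group on the ring carbon beside its carbonyl: `c1ccc2c(c1)CC[C@H](Cc1ccncc1)[C:1]2=[O:5].[IrH+:6]<-1<-2<-3<-45(<-[NH:3](C)CC[O:7]5)<-[c]5(C)[c]1(C)[c]2(C)[c-]3([c]45C)C>>c1ccc2c(c1)CC[C@H](Cc1ccncc1)[C@H:1]2[OH:5].[Ir+:6]<-1<-2<-3<-45([O:7]CC[N:3]5C)<-[c]5([c]1(C)[c-]4(C)[c]3(C)[c]25C)C`. Behind both energies and geometries stands a neural network potential, OrbMol v2. The organic partner holds a benzene ring fused to a six-membered ring, and that second ring contains the carbonyl carbon C1, double-bonded to O5 and attached directly to the benzene ring. The pyridine ring hangs from a methylene group on the neighbouring stereocentre. At the start Ir6 holds pentamethylcyclopentadienyl and an amino alkoxide. The amino alkoxide is a two-carbon chain with O7 at one end and N3 at the other; N3 bears a methyl group and H3, and with Ir6 the chain forms a five-membered ring. Ir6 also bears H6 as a hydride. The step is the reduction of a carbonyl group by an iridium hydride and the amine bound beside it. As drawn, C1-H6 and O5-H3 form while Ir6-H6 and N3-H3 break. The product side shows an alcohol at C1, now a second stereocentre, and an iridium complex in which N3 keeps its methyl group and has given up its hydrogen. The whole is neutral, as the charges drawn on the metal and on its ring cancel. The two molecules form one complex at the start and at the end. This is a single step of the cycle, from a complex treated as formed.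

The drawing leaves several matters open. Where does H6 stand between Ir6 and C1 at the saddle point, and how far has H3 gone from N3? What becomes of the bond from C1 to O5, and of the bonds that hold N3 and O7 on Ir6? Does the step end uphill or downhill?

Ir6-H6 passes from 1.59 Å at the start to 1.87 Å in the transition structure, and N3-H3 moves from 1.02 Å at the start to 1.19 Å at the saddle point. At the saddle point C1-H6 is 1.23 Å, at the end 1.10 Å, and O5-H3 is 0.97 Å at the end. The hydride still bridges metal and carbon at the transition state, nearer to carbon, while the proton is on the move; the angle Ir6-H6-C1 is 151° at the saddle point. No length is given for O5-H3 in the transition structure, where the method is less sure. O5-C1 goes from 1.22 Å at the start to 1.33 Å in the transition state and to 1.43 Å at the end. Ir6-N3 runs from 2.17 Å at the start to 2.10 Å at the saddle and to 1.92 Å at the end, and Ir6-O7 goes from 2.07 Å through 2.03 Å at the transition state to 2.00 Å.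

OrbMol v2 approximates ωB97M-V/def2-TZVPD; a small network trained at this level on like steps corrected the electronic energies. The energies of the step now follow in order. Counting starts at the first minimum, with gas-phase electronic energy. This step carries a barrier of 19.5 kcal/mol. Just one starting conformer and arrangement of the partners was followed. The step ends 1.1 kcal/mol above its start, leaving 18.4 kcal/mol for the reverse step. The electronic energies hold no zero-point energy.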